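What could the forecaster see? It could see the structures and the bonds that change. It could see no computed number. I write the step down as it stood: `CO[c:9]1[cH:5][cH:3]c(=O)o[cH:4]1.CS[C:2]#[C:1]C>>CO[C:9]1=[CH:5][C@H:3]2C(=O)O[C@@H:4]1[C:2](SC)=[C:1]2C`. The step drawn here, read from left to right, is a Diels-Alder reaction of a 2-pyrone with an alkyne. Partner A is `CO[c:9]1[cH:5][cH:3]c(=O)o[cH:4]1`, which bears C3, C4, C5 and C9, and partner B is `C[C:1]#[C:2]SC`, which bears C1 and C2.

I read the drawing before anything else. Partner A is a six-membered ring. C3 is bonded to the carbonyl carbon. C4 is bonded to the ring oxygen. C9 carries the methoxy group. In partner B, C1 carries a methyl group and C2 carries the methylthio group. Two bonds form: C3-C1 and C4-C2. The triple bond C1-C2 becomes a double bond. C5-C9 rises to a double bond. C3-C5 and C9-C4 drop to single bonds.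

Now I follow the forecaster. The forecaster reasoned that the sulfur lone pair would polarize the triple bond. It expected the methyl-bearing C1 to be the more nucleophilic end. It pictured C1 reaching toward C3 and C2 approaching C4 more loosely. So the forecaster expected C3-C1 to be the shorter forming bond and C4-C2 the longer one. The forecaster judged the alkyne a sluggish partner because a linear triple bond would have to bend. It thought the methoxy and methylthio groups would mismatch the electronic demand. The forecaster concluded that both points would make the climb harder. It expected both forming bonds to be partly made at the saddle point, and it pictured a central transition state.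

I turn to the calculation and take the geometry next. The optimised structure has C3-C1 measuring 2.36 Å at the transition state. The forecast of 2.18 Å for C3-C1 was 0.18 Å too short. The second forming bond comes out as C4-C2 measuring 2.12 Å. The forecast of 2.48 Å for C4-C2 was 0.36 Å too long. In the product the two bonds stand at C3-C1 measuring 1.53 Å at the product end of the path and C4-C2 measuring 1.52 Å.

The frontier orbitals come next. The gap from the HOMO of partner A to the LUMO of partner B at B3LYP-D3(BJ)/def2-SVP, 6.4 eV, is larger than the gap from the HOMO of partner B to the LUMO of partner A at B3LYP-D3(BJ)/def2-SVP, 4.0 eV.

Now I ask how the electrons move. Bond orders are Wiberg bond orders in the IAO basis and charges are IAO charges, at B3LYP-D3(BJ)/def2-SVP. Partner A has given up 0.03 e of charge at the transition state, and partner B has taken up 0.03 e of charge at the transition state.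

I go through the bonds one at a time. In the pyrone ring I note a bond order of 1.36 for C5-C9 at the transition state, a bond order of 1.45 for C3-C5 and a bond order of 1.28 for C9-C4. The two alkyne carbons share a bond order of 2.30 for C1-C2. For the forming bonds, the bond order of C4-C2 at the transition state, 0.38, is larger than that of C3-C1, 0.26. C3-C1 has covered 27% of the way to its product bond order at the transition state, and C4-C2 has covered 39% of the way to its product bond order. The two forming bonds have made 33% of their change in bond order on average. The blind forecast that the transition state would be central does not hold: the transition state is early.

Energies remain, and I take them in turn. I fix the convention: energies are given in electronic energy at ωB97M-V/def2-TZVP//B3LYP-D3(BJ)/def2-SVP in the gas phase, unless something else is named, and a barrier is counted from the separated molecules. Between the two sides of the step stands a -45.7 kcal/mol reaction energy in electronic energy between the separate, relaxed molecules of the two sides at ωB97M-V/def2-TZVP//B3LYP-D3(BJ)/def2-SVP in the gas phase. The climb to the saddle point comes out as a 20.8 kcal/mol barrier in electronic energy above the separated molecules at ωB97M-V/def2-TZVP//B3LYP-D3(BJ)/def2-SVP in the gas phase. The blind forecast of 26.0 kcal/mol for the barrier in electronic energy above the separated molecules at ωB97M-V/def2-TZVP//B3LYP-D3(BJ)/def2-SVP in the gas phase was 5.2 kcal/mol too high.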